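The 2-pyridyl member: `O=[C:2]1[O:9][CH2:7][C@H:1]1c1ccccn1>>O=[C:2]=[O:9].c1ccc([CH:1]=[CH2:7])nc1`. The chloro member: `O=[C:2]1[O:9][CH2:7][C@@H:1]1Cl>>O=[C:2]=[O:9].Cl[CH:1]=[CH2:7]`.

The pair shown is made of two reactions of a single class: each time, from left to right as drawn, a loss of carbon dioxide from a beta-lactone ([2+2] cycloreversion to an alkene).

Both the 2-pyridyl member and the chloro member have a four-membered beta-lactone ring on the left-hand side. In each, that ring consists of C1, C2, O9 and C7: C2 is the carbonyl carbon, O9 the ring oxygen bonded to C2 and to C7, C7 a methylene carbon, and C1 a ring carbon bearing one hydrogen and bonded to C2 and to C7. The right-hand side of each reaction holds two molecules: carbon dioxide, which contains C2, O9 and the carbonyl oxygen, and an alkene, which contains C1 and C7. In both members C1-C2 breaks and C7-O9 breaks, and the ring is gone. C1-C7 rises to a double bond, that of the alkene, and O9-C2 rises to a double bond, one of the two in carbon dioxide. The changed group is the substituent on C1: in the 2-pyridyl member a pyridine ring, attached through its carbon next to the ring nitrogen, and in the chloro member a chlorine atom. On the left-hand side it stands on C1 of the ring, on the right-hand side on C1 of the alkene: on each side, on an atom whose bonds change.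

Reaction energies are ranked with their signs, the more negative being the lower, and not ranked at 1.0 kcal/mol or less apart; the structures of reactants and products were optimised once, at B3LYP-D3(BJ)/def2-SVP, and both levels use them; right-hand side less left-hand side, taken between the separate, relaxed molecules of the two sides: that is either member's reaction energy; neither the kind of energy nor the medium changes: each number is an electronic reaction energy in the gas phase. Taken at B3LYP-D3(BJ)/def2-SVP, the reaction energy is -13.0 kcal/mol in the 2-pyridyl member's case and -14.8 kcal/mol in the chloro member's: a difference of 1.8 kcal/mol, and the chloro member lies lower. At ωB97M-V/def2-TZVP the 2-pyridyl member shows a reaction energy of -11.4 kcal/mol, the chloro member one of -14.2 kcal/mol; the two differ by 2.8 kcal/mol, with the chloro member the lower. On paper, the chloro member's reaction forwards and the 2-pyridyl member's backwards add up to an exchange, whose energy is the chloro member's reaction energy less the 2-pyridyl member's. The shifts from B3LYP-D3(BJ)/def2-SVP to ωB97M-V/def2-TZVP are +1.6 kcal/mol (the 2-pyridyl member) and +0.6 kcal/mol (the chloro member); the difference was -1.8 kcal/mol and becomes -2.8 kcal/mol: a change of 1.0 kcal/mol. In this class, where 196 pairs of 106 reactions are counted, a pair's difference changes by a median of 0.5 kcal/mol, against 1.2 kcal/mol for a reaction energy alone, both as sizes; in eight pairs out of ten the change is 0.9 kcal/mol or less; of 140 pairs with a lower member at B3LYP-D3(BJ)/def2-SVP, that member is still the lower at ωB97M-V/def2-TZVP in 132, the other one in none, and the call is too close in 8; this pair was itself counted for the class. If a further pair from the class is to be judged, estimate the difference at ωB97M-V/def2-TZVP by the one at B3LYP-D3(BJ)/def2-SVP; eight times out of ten the two lie within 0.9 kcal/mol; the ranking is kept in 132 of 140 ranked pairs; a difference changes by 0.5 kcal/mol in the median, a reaction energy on its own shifts by 1.2 kcal/mol: at least twice as much; the counts compare one setting with the other and give no verdict on either level. This pair: a change of 1.0 kcal/mol in the difference, outside the 0.9 kcal/mol that covers eight pairs in ten; and the chloro member keeps the lower reaction energy from B3LYP-D3(BJ)/def2-SVP to ωB97M-V/def2-TZVP.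

How often such an estimate holds was counted on some computed cases of the class; for further cases it may hold less often.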